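`CC(=O)[C:5]#[N+:8][S-:7].C/[N:2]=[CH:6]/CC(F)F`

An acetyl group sits on C5 and a methyl group on N2 in the step in front of you: `CC(=O)[C:5]#[N+:8][S-:7].C/[N:2]=[CH:6]/CC(F)F>>CC(=O)[C:5]1=[N:8][S:7][C@@H:6](CC(F)F)[N:2]1C`. The step drawn here, read from left to right, is a 1,3-dipolar cycloaddition of a nitrile sulfide to an imine.

Start with the left side. What do you see in the nitrile sulfide? C5 is triply bonded to N8, N8 carries a formal positive charge, and S7, at the end of the chain, carries a formal negative charge. And the imine? N2 is doubly bonded to C6, and C6 carries one hydrogen and a methylene group; that methylene group leads on to a carbon bearing two fluorine atoms and a hydrogen.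

Now the right side. What do you find there? You find one molecule, a five-membered ring of one sulfur, two nitrogen and two carbon atoms, and its drawing has no formal charges. Which bonds are new? C5-N2 forms, and S7-C6 forms. What is gone? C5-N8 drops to a double bond, which removes one link of the triple bond, and N2-C6 drops to a single bond. In the product, N2 has three single bonds: to its methyl group, to C5 and to C6. C6 is a stereocentre there, drawn as one enantiomer.

Electronic energies in the gas phase are used throughout; both levels are run on one set of geometries, from B3LYP-D3(BJ)/def2-SVP; by reaction energy is meant the difference between the separate, relaxed molecules of the two sides. This step's reaction energy is -46.0 kcal/mol at B3LYP-D3(BJ)/def2-SVP and -51.3 kcal/mol at ωB97M-V/def2-TZVP; that is a shift of -5.3 kcal/mol. Over 69 counted steps of this class, the median shift is -5.4 kcal/mol and eight of ten fall between -6.8 kcal/mol and -4.4 kcal/mol; this step, one of those counted, lies inside that span. With a further step of this class in hand, the class's rule gives its reaction energy at ωB97M-V/def2-TZVP as the one at B3LYP-D3(BJ)/def2-SVP less 5.4 kcal/mol, allowing 1.4 kcal/mol, that span's farthest reach from its median; what the margin covers is the shift's spread among the counted steps, not the error of either level. This step by the rule: -46.0 kcal/mol less 5.4 kcal/mol comes to -51.4 kcal/mol; the value computed at ωB97M-V/def2-TZVP is -51.3 kcal/mol, a gap of 0.1 kcal/mol, inside the margin.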